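`CO[Si](OC)(OC)/[C:5](=[CH:1]/[CH:8]=[CH2:4])[CH:3]=[CH2:2]>>CO[Si](OC)(OC)[C:5]1=[CH:3][CH2:2][CH2:4][CH:8]=[CH:1]1`

`CC(=O)c1ccc(/[C:5](=[CH:1]/[CH:8]=[CH2:4])[CH:3]=[CH2:2])cc1>>CC(=O)c1ccc([C:5]2=[CH:3][CH2:2][CH2:4][CH:8]=[CH:1]2)cc1`

Each of the two reactions drawn here, read from left to right, is a 6 pi electrocyclic ring closure.

Both the trimethoxysilyl member and the 4-acetylphenyl member are built on the same six-carbon chain, a conjugated triene whose atoms run C2, C3, C5, C1, C8, C4. As drawn, the double bonds of this chain are C3-C2, C1-C5 and C4-C8, and C2 and C4 are its two methylene ends. In each reaction these two ends join: C4-C2 forms. C3-C2 drops to a single bond, C4-C8 drops to a single bond, and C1-C5 drops to a single bond, while C8-C1 rises to a double bond and C5-C3 rises to a double bond. The drawing shows no connection between two atoms being broken.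

The one group that differs sits on C5, an interior atom of the chain. In the trimethoxysilyl member, C5 bears a silicon atom with three methoxy groups; in the 4-acetylphenyl member, C5 bears a benzene ring with an acetyl group para to the point of attachment. C5 is neither end of the new bond: C3 stands between it and C2, and C1 and C8 stand between it and C4. It does belong to two of the bonds that change, C1-C5 and C5-C3.

The product of each member is a cyclohexadiene, a six-membered carbon ring, which carries the trimethoxysilyl group or the 4-acetylphenyl group on one of its alkene carbons.

The energies at both levels rest on the geometries optimised at B3LYP-D3(BJ)/def2-SVP; which barrier is the lower is said only for gaps over 1.0 kcal/mol; the two barriers have the same kind of zero: the reactant at its lowest located minimum; the barriers are given in electronic energy, in the gas phase.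

The barriers at B3LYP-D3(BJ)/def2-SVP are 27.9 kcal/mol for the trimethoxysilyl member and 26.6 kcal/mol for the 4-acetylphenyl member; between the two lies a gap of 1.3 kcal/mol, the 4-acetylphenyl member being the lower.

At ωB97M-V/def2-TZVP one finds a barrier of 29.7 kcal/mol for the trimethoxysilyl member and of 29.2 kcal/mol for the 4-acetylphenyl member; with 0.5 kcal/mol between the two, the barriers are too close to call.

With the change of level the trimethoxysilyl member's barrier moves by +1.8 kcal/mol and the 4-acetylphenyl member's by +2.6 kcal/mol; with its sign, as the 4-acetylphenyl member's barrier less the trimethoxysilyl member's, the gap reads -1.3 kcal/mol and then -0.5 kcal/mol: a move of 0.8 kcal/mol.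

For the 146 pairs counted in this class, which 97 reactions make up, the median size of a barrier's move is 2.4 kcal/mol, that of a gap's move 0.6 kcal/mol; 1.2 kcal/mol or less is the move of eight gaps in ten; of the 92 pairs with a called gap at B3LYP-D3(BJ)/def2-SVP the order is the same at ωB97M-V/def2-TZVP for 54, the other way round for none and too close to call for 38; the class's count takes in this pair too.

When a further pair of the class is taken up, the gap at B3LYP-D3(BJ)/def2-SVP carries over to ωB97M-V/def2-TZVP as it is, within 1.2 kcal/mol in eight cases of ten; against a gap's 0.6 kcal/mol, a barrier's own median move is 2.4 kcal/mol: twice as much or more; none of these numbers says how accurate either level is.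

This pair's gap moves by 0.8 kcal/mol, within the allowance of 1.2 kcal/mol; the order of the two is called at B3LYP-D3(BJ)/def2-SVP and too close to call at ωB97M-V/def2-TZVP.

How often such an estimate holds was counted on some computed cases of the class; for further cases it may hold less often.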